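Start with the groups on the atoms that react, all of them visible in this drawing: `C/[N:3]=[N+:1](\C)[N-:8]C(=O)C(F)(F)F.C1CC1[CH:6]=[CH2:9]>>C[N:3]1[N:1](C)[N:8](C(=O)C(F)(F)F)[CH2:9][C@@H:6]1C1CC1`. What sits on the chain of three nitrogens? N3 carries a methyl group, N1 in the middle carries a second methyl group, and N8 at the other end carries the trifluoroacetyl group, with its carbonyl carbon bonded directly to N8. Note the formal charges too: plus on N1, minus on N8, with N3 joined to N1 by a double bond.

And the other partner? You have an alkene with a cyclopropyl ring on C6, which also bears one hydrogen, while C9 is a terminal methylene end with two hydrogens and no other group.

Which atoms meet? Read the product. N3 is bonded to C6 and N8 is bonded to C9, so the two ends of the nitrogen chain close onto the two alkene carbons. You can see the orientation at once: the carbon with the cyclopropyl ring is joined to the nitrogen with the methyl group, and the methylene carbon is joined to the nitrogen with the trifluoroacetyl group. The product holds a five-membered ring made of N3, N1, N8, C9 and C6, and C6 is drawn as a stereocentre.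

What becomes of the double bonds? N3-N1 drops to a single bond, and C6-C9 drops to a single bond. N1-N8 is drawn as a single bond on both sides. The formal charges are gone from the drawing of the product, where N1 and N8 are neutral nitrogens with three single bonds each. At the saddle point the five reacting atoms form a ring, and this transition state is exo.

How high is the pass?

No structure was relaxed in a solvent: each number there rests on single points at the gas-phase geometries and is set against the gas phase; energies are electronic, at B3LYP-D3(BJ)/def2-SVP, the barrier counted from the complex of the two partners; 0.5 kcal/mol or less counts as about the same.

The calculation gives this exo addition a barrier of 10.9 kcal/mol in the gas phase.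

With the conductor-like model, acetonitrile raises the barrier by 1.5 kcal/mol; toluene raises it by 0.8 kcal/mol.

With SMD, acetonitrile raises the barrier by 1.4 kcal/mol; toluene raises it by 0.6 kcal/mol.

The conductor-like model and SMD lie within 0.5 kcal/mol of each other in the barrier, for each solvent.

Charges are IAO charges.

The labelled atoms are N3, N1 and N8 of the nitrogen chain and C6 and C9 of the alkene: at them N3-C6 and N8-C9 form, and N3-N1 and C6-C9 drop to a single bond.

The labelled atoms bear 0.33 e less charge, whatever its sign, at the transition state than at the reactant end of the path.

In every 100 steps computed alike whose labelled atoms bear over 0.10 e less charge, signs aside, at the transition state, acetonitrile in the conductor-like model lowers the barrier in 31, raises it in 34 and leaves it about the same in 35: this step belongs to the 34 with the higher barrier; in SMD acetonitrile raises this step's barrier.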